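`COC(=O)[N-:5]/[N+:6](C)=[N:7]/C.CC(=O)O[CH:3]=[CH2:2]>>COC(=O)[N:5]1[N:6](C)[N:7](C)[C@H:3](OC(C)=O)[CH2:2]1`

`CC(=O)[N-:5]/[N+:6](C)=[N:7]/C.CC(=O)O[CH:3]=[CH2:2]>>CC(=O)O[C@H:3]1[N:7](C)[N:6](C)[N:5](C(C)=O)[CH2:2]1`

The two reactions drawn here belong to one class: read from left to right, each is a 1,3-dipolar cycloaddition of an azimine to an alkene.

Both reactions use the same alkene, vinyl acetate, and the same chain of three nitrogen atoms, N5, N6 and N7. In the alkene, C3 carries the acetoxy group and C2 is the methylene end. In the azimine, N5 is drawn with a formal negative charge and N6, the middle atom, with a formal positive charge; N6 and N7 are joined by a double bond, and each bears a methyl group. Two bonds form in each reaction: N7-C3 and N5-C2. No two atoms bonded in the reactants come apart. N7-N6 drops to a single bond, and so does C3-C2. The two azimines differ in one group, the one on N5: the methoxycarbonyl member has a methoxycarbonyl group there, the acetyl member an acetyl group. In either case a carbonyl carbon is bonded directly to N5, so the changed group sits on an atom that acquires a new bond. That carbonyl carbon carries a methoxy oxygen in the methoxycarbonyl member and a methyl carbon in the acetyl member. Each product is a neutral, saturated five-membered ring of three nitrogen atoms and two carbon atoms. Its ring runs N5, N6, N7, C3, C2, with the acetoxy group on C3, a methyl group on each of N6 and N7, and the changed group on N5.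

Both kinds of energy are asked on one set of geometries, optimised at B3LYP-D3(BJ)/def2-SVP, with the harmonic frequencies from there; no lower barrier is named where the two lie within 1.0 kcal/mol; for either member a barrier is the height above the separated molecules; the level and the medium stay the same throughout: B3LYP-D3(BJ)/def2-SVP, in the gas phase; a zero-point-corrected energy holds the electronic energy and the zero-point energy of the harmonic vibrations. Each member's transition state is the endo one; the exo paths are not compared here.

In electronic energy one finds a barrier of 5.9 kcal/mol for the methoxycarbonyl member and of 7.0 kcal/mol for the acetyl member: the two lie 1.1 kcal/mol apart, and the methoxycarbonyl member has the lower barrier.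

The methoxycarbonyl member comes to a barrier of 7.5 kcal/mol in the zero-point-corrected energy, the acetyl member to one of 8.9 kcal/mol: the two lie 1.4 kcal/mol apart, and the methoxycarbonyl member has the lower barrier.

The change from electronic energy to the zero-point-corrected energy moves the methoxycarbonyl member's barrier by +1.6 kcal/mol and the acetyl member's by +1.9 kcal/mol; the gap, the acetyl member's barrier less the methoxycarbonyl member's, goes from +1.1 kcal/mol to +1.4 kcal/mol: a move of 0.3 kcal/mol.

Taking the counted pairs of the class together, 189 pairs of 162 reactions, the median size of a barrier's move is 1.7 kcal/mol, that of a gap's move 0.2 kcal/mol; 0.4 kcal/mol or less holds for eight of ten gaps; the order that is called in electronic energy, in 117 pairs, stands in the zero-point-corrected energy in 112, is turned round in none and is too close to call in 5; this pair is one of those counted.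

Should a further pair of this class come up, carry the gap over from electronic energy to the zero-point-corrected energy unchanged and allow 0.4 kcal/mol, which covers eight cases of ten; the barriers themselves move at least twice as far: 1.7 kcal/mol in the median against 0.2 kcal/mol; what is counted is how the change of the kind of energy carries through a pair, not the error of the harmonic treatment.

The gap of this pair moves by 0.3 kcal/mol, which lies within the 0.4 kcal/mol of eight in ten; the pair's order holds: the methoxycarbonyl member has the lower barrier in electronic energy and in the zero-point-corrected energy.

How often such an estimate holds was counted on some computed cases of the class; for further cases it may hold less often.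

Outside that comparison, on the same geometries, the more reliable ωB97M-V/def2-TZVP gives electronic barriers of 15.5 kcal/mol for the methoxycarbonyl member and 16.7 kcal/mol for the acetyl member.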